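`CCC[C:2]1([N+:5](=[O:6])[O-:8])CCC[CH2:9]1`

C2 is a ring carbon with four bonds to heavy atoms: it carries a propyl chain and a nitro group, whose nitrogen N5 holds the oxygens O6 and O8. Its ring neighbour C9 is a methylene carbon, and H9 is one of the two hydrogens on it. The ring itself has five members, all of them carbon. The reaction as drawn is `CCC[C:2]1([N+:5](=[O:6])[O-:8])CCC[CH2:9]1>>CCC[C:2]1=[CH:9]CCC1.[N:5](=[O:6])[OH:8]`. Reading the two sides against each other, H9 leaves C9 and ends up on O8, while N5 parts from C2. H9-O8 forms, H9-C9 breaks and C2-N5 breaks, and C9-C2 rises to a double bond. The ring stays whole on the product side, and N5 departs with both oxygens as a separate molecule. As drawn, from left to right, this step is a five-centre loss of nitrous acid from a nitroalkane.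

The saddle point of the step and the minima on both sides were optimised at B3LYP-D3(BJ)/def2-SVP in the gas phase, and every other level named below is a single point on those structures. Two questions stay open. How high is the barrier of this step at each level? And how far does each single point lie from the level of the geometry?

Unless something else is named, barriers are counted from the reactant at its lowest located minimum and given in electronic energy, in the gas phase, at B3LYP-D3(BJ)/def2-SVP. The step has a barrier of 40.0 kcal/mol at B3LYP-D3(BJ)/def2-SVP in the gas phase, in electronic energy, above the reactant at its lowest located minimum. The first single point keeps the basis set of the geometry's level and gives a barrier of 39.6 kcal/mol at B3LYP/def2-SVP//B3LYP-D3(BJ)/def2-SVP in the gas phase, in electronic energy, above the reactant at its lowest located minimum. The second takes another basis set and returns a barrier of 41.3 kcal/mol at B3LYP-D3(BJ)/6-31G(d)//B3LYP-D3(BJ)/def2-SVP in the gas phase, in electronic energy, above the reactant at its lowest located minimum. The third keeps that basis set under another method and comes to a barrier of 48.2 kcal/mol at M06-2X/6-31G(d)//B3LYP-D3(BJ)/def2-SVP in the gas phase, in electronic energy, above the reactant at its lowest located minimum. The last holds on to that method with another basis set and yields a barrier of 44.6 kcal/mol at M06-2X/def2-TZVP//B3LYP-D3(BJ)/def2-SVP in the gas phase, in electronic energy, above the reactant at its lowest located minimum.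

The right-hand side of the drawing holds two separate molecules, and the energy between the two sides of the reaction is the next quantity. The level of the geometry gives a 25.9 kcal/mol reaction energy at B3LYP-D3(BJ)/def2-SVP in the gas phase, in electronic energy, between the separate, relaxed molecules of the two sides. In the order used above, the first single point returns a 20.2 kcal/mol reaction energy at B3LYP/def2-SVP//B3LYP-D3(BJ)/def2-SVP in the gas phase, in electronic energy, between the separate, relaxed molecules of the two sides. The second has a 25.6 kcal/mol reaction energy at B3LYP-D3(BJ)/6-31G(d)//B3LYP-D3(BJ)/def2-SVP in the gas phase, in electronic energy, between the separate, relaxed molecules of the two sides. The third comes to a 27.1 kcal/mol reaction energy at M06-2X/6-31G(d)//B3LYP-D3(BJ)/def2-SVP in the gas phase, in electronic energy, between the separate, relaxed molecules of the two sides. The last yields a 21.7 kcal/mol reaction energy at M06-2X/def2-TZVP//B3LYP-D3(BJ)/def2-SVP in the gas phase, in electronic energy, between the separate, relaxed molecules of the two sides.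

Now the barrier again, each single point set against the level of the geometry. For the first of them, in electronic energy in the gas phase, the change from B3LYP-D3(BJ)/def2-SVP to B3LYP/def2-SVP//B3LYP-D3(BJ)/def2-SVP moves the barrier, counted from the reactant at its lowest located minimum, by 0.4 kcal/mol: the two values count as about the same. For the second, in electronic energy in the gas phase, the change from B3LYP-D3(BJ)/def2-SVP to B3LYP-D3(BJ)/6-31G(d)//B3LYP-D3(BJ)/def2-SVP raises the barrier, counted from the reactant at its lowest located minimum, by 1.3 kcal/mol. For the third, in electronic energy in the gas phase, the change from B3LYP-D3(BJ)/def2-SVP to M06-2X/6-31G(d)//B3LYP-D3(BJ)/def2-SVP raises the barrier, counted from the reactant at its lowest located minimum, by 8.2 kcal/mol. For the last, in electronic energy in the gas phase, the change from B3LYP-D3(BJ)/def2-SVP to M06-2X/def2-TZVP//B3LYP-D3(BJ)/def2-SVP raises the barrier, counted from the reactant at its lowest located minimum, by 4.6 kcal/mol.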